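The bonds to make and to break come straight off the drawn reaction: `[CH:4]#[N+:5][O-:8].C[N:9]=[CH2:6]>>C[N:9]1[CH:4]=[N:5][O:8][CH2:6]1`. The step drawn here, read from left to right, is a 1,3-dipolar cycloaddition of a nitrile oxide to an imine.

Two bonds have to be made, C4-N9 and O8-C6, and nothing on the drawing comes apart: each pair of atoms bonded on the left is still bonded on the right. The nitrile oxide `[CH:4]#[N+:5][O-:8]` is a chain of three atoms, C4, N5 and O8, in that order. C4 carries one hydrogen, and this partner has no other substituent. N5 bears the formal positive charge and O8 the formal negative charge. The imine `[CH2:6]=[N:9]C` brings two reacting atoms, N9 and C6, joined by a double bond. N9 carries a methyl group, and C6 is a methylene end with its two hydrogens. The two ends of the chain meet the two ends of the imine: C4 takes N9, and O8 takes C6. C4-N5 is drawn triple on the left and double on the right. N9-C6 drops to a single bond. N5-O8 is drawn single on both sides.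

The product `C[N:9]1[CH:4]=[N:5][O:8][CH2:6]1` is a neutral five-membered ring that holds the new bonds C4-N9 and O8-C6. N9 now bears three single bonds, to its methyl group, C4 and C6. C4 keeps its hydrogen and has its double bond to N5. C6 keeps two hydrogens and stands between N9 and O8. N5 and O8 carry no formal charge in the ring.

Gas phase, electronic energies, barriers from the separated molecules; the geometries come from B3LYP-D3(BJ)/def2-SVP. 15.1 kcal/mol at M06-2X/def2-TZVP, 13.5 kcal/mol at ωB97M-V/def2-TZVP: this step's barrier moves by -1.6 kcal/mol between the two. The 57 steps of its class computed alike show -2.5 kcal/mol in the median for that change, eight of ten between -3.3 kcal/mol and -1.6 kcal/mol: this step lies at the upper edge of that span. The barrier at M06-2X/def2-TZVP with the class's median added came within 0.9 kcal/mol of the barrier at ωB97M-V/def2-TZVP in eight of ten or more of these steps: allow for as much on a next step of the class. For this step the sum is 12.6 kcal/mol and the barrier at ωB97M-V/def2-TZVP 13.5 kcal/mol: 0.9 kcal/mol apart, within the allowance; taken as it is, the barrier at M06-2X/def2-TZVP misses that at ωB97M-V/def2-TZVP by 1.6 kcal/mol; this step is itself among the 57 steps counted.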